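The bonds to be broken in `CC[C:6]1=[CH:4][CH:3]=[CH:9][CH2:7][S:1](=O)(=O)[CH2:5]1>>CC[C:6](/[CH:4]=[CH:3]\[CH:9]=[CH2:7])=[CH2:5].O=[S:1]=O` are C7-S1 and C5-S1, and no atoms that were apart become joined. The step drawn here, read from left to right, is a cheletropic loss of sulfur dioxide from a 2,7-dihydrothiepine 1,1-dioxide to a hexa-1,3,5-triene whose middle double bond is cis along the chain. The reactant is a seven-membered ring of six carbons and one sulfur. S1 carries two oxygens, each by a double bond, and is bonded to two methylene carbons, C5 and C7. C5 is attached to C6, which carries the ethyl group and is double-bonded to C4. C4 is joined by a single bond to C3, and C3 is double-bonded to C9, which is attached to C7. C4, C3 and C9 each bear one hydrogen. Loss of S1 opens the ring to a chain of six carbons. In that chain C7-C9, C3-C4 and C6-C5 each rise to a double bond, while C9-C3 and C4-C6 each drop to a single bond. C5 and C7 are now methylene ends, and S1 leaves as sulfur dioxide, bonded to its two oxygens alone. Electronic energies in the gas phase, barriers from the reactant at its lowest located minimum; both levels on geometries from B3LYP-D3(BJ)/def2-SVP. 20.6 kcal/mol at B3LYP-D3(BJ)/def2-SVP, 37.3 kcal/mol at ωB97M-V/def2-TZVP: this step's barrier moves by +16.7 kcal/mol between the two. Among the 109 steps of its class computed alike the median move is +16.9 kcal/mol; between +16.1 kcal/mol and +17.3 kcal/mol lie eight of ten: this step lies inside that span. Take the barrier at B3LYP-D3(BJ)/def2-SVP of a next step computed alike and add the median of its class; the barrier at ωB97M-V/def2-TZVP should lie within 0.8 kcal/mol of that: it held in eight of ten or more of these steps. This step's own barriers, 20.6 kcal/mol at B3LYP-D3(BJ)/def2-SVP and 37.3 kcal/mol at ωB97M-V/def2-TZVP, differ by 16.7 kcal/mol; the class's median added gives a sum of 37.5 kcal/mol, 0.2 kcal/mol away: within the allowance. This step is one of the 109 steps counted.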